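Let us begin with what the forecaster had on its board. It saw the two structures, the bonds that change, the level, the medium and what was being asked; it saw no energy, no distance and no bond order from the calculation. We write the same thing up here: `CC(=O)[C@@H:8]([C:2](C)=[O:7])[SiH:6](C)C>>CC(=O)/[CH:8]=[C:2](\C)[O:7][SiH:6](C)C`.

As drawn, from left to right, this step is a 1,3-shift of a silyl group from carbon to oxygen.

Read the left side with us. C8 carries one hydrogen, the silicon Si6 with its two methyl groups and its own hydrogen, an acetyl group that stays a carbonyl as drawn, and a second acetyl group whose carbonyl carbon is C2 and whose oxygen is O7. On the right side Si6 sits on O7, and C8 is doubly bonded to C2. As drawn, Si6-C8 breaks and Si6-O7 forms, while C8-C2 rises to a double bond and C2-O7 drops to a single bond. Silicon moves within the one molecule, and no partner comes in from outside.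

What might one reason from this alone? The forecaster pictured silicon bridging C8 and O7 in a trigonal-bipyramidal arrangement. The forecaster reasoned that the negative charge left on C8 would spread over both carbonyls as Si6-C8 loosens. It expected O7 to be a good acceptor for silicon. The forecaster argued that the strong silicon-oxygen bond and the conjugation of the new double bond with the remaining acetyl group would carry the step downhill. The forecaster judged that the bridged geometry and the bending of silicon out of its tetrahedron would keep the barrier up. The forecaster inferred its figure for the barrier from that balance. The forecaster reasoned that the energy released would pull the saddle point toward the reactant. The forecaster argued that the bridged arrangement would force both partial bonds to be developed, and it concluded that the transition state would be central. One would expect Si6-C8 stretched beyond a normal bond and Si6-O7 still longer than in the product.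

Now we turn to the calculation and its saddle point, in which the carbonyl of the remaining acetyl group is s-cis to the forming C8-C2 double bond. We take the bond that breaks. The optimised path runs from an Si6-C8 distance of 1.94 Å at the reactant end of the path to an Si6-C8 distance of 2.34 Å at the transition state. The forecast of 2.25 Å for Si6-C8 is 0.09 Å shorter than the calculated value and counts as a hit.

Next, the bond that forms. The computed path has an Si6-O7 distance of 1.70 Å at the product end of the path, and the saddle point has an Si6-O7 distance of 1.98 Å at the transition state. The forecast of 2.05 Å for Si6-O7 is 0.07 Å longer than the calculated value and counts as a hit.

We want a measure beside the lengths. Bond orders are Wiberg bond orders in the IAO basis and charges are IAO charges, at B3LYP-D3(BJ)/def2-SVP. The two bonds at silicon carry an Si6-C8 bond order of 0.34 at the transition state and an Si6-O7 bond order of 0.41. The backbone between C8 and O7 carries a C8-C2 bond order of 1.25 and a C2-O7 bond order of 1.45. In terms of progress, Si6-C8 has made 55% of its change in bond order, and Si6-O7 has made 54% of its change in bond order. Si6-C8 and Si6-O7 are about equally far along at the transition state. On average the two forming and breaking bonds stand at 55% of their change in bond order at the transition state, with a synchronicity of 0.99 at the transition state.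

Where on the path does the saddle point stand? The blind forecast that the transition state would be central holds: the saddle point is central. Along the path itself, the path has a single stage.

Two atoms at the reacting centre can be followed by charge. For silicon we write down a charge of 0.98 e on Si6 at the reactant end of the path and a charge of 1.06 e on Si6 at the transition state. For oxygen we write down a charge of -0.42 e on O7 at the reactant end of the path and a charge of -0.47 e on O7 at the transition state.

That leaves the energy. Barriers are counted from the reactant at its lowest located minimum; unless something else is named they are given in electronic energy with zero-point energy, in the gas phase, at ωB97M-V/def2-TZVP//B3LYP-D3(BJ)/def2-SVP. Across the step as a whole the calculation has a -13.0 kcal/mol reaction energy in electronic energy with zero-point energy between the separate, relaxed molecules of the two sides at ωB97M-V/def2-TZVP//B3LYP-D3(BJ)/def2-SVP in the gas phase.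

The surrounding medium is the next thing to try on the climb. Going from the gas phase to the SMD (solvation model based on density) continuum model of acetonitrile at B3LYP-D3(BJ)/def2-SVP, in electronic energy, raises the barrier, counted from the reactant at its lowest located minimum, by 1.1 kcal/mol. Going from the gas phase to the SMD (solvation model based on density) continuum model of toluene at B3LYP-D3(BJ)/def2-SVP, in electronic energy, moves the barrier, counted from the reactant at its lowest located minimum, by 0.6 kcal/mol, which counts as about the same.

Now the same stationary points under other methods. With the saddle point and the minima on both sides kept as optimised at B3LYP-D3(BJ)/def2-SVP, the barrier in electronic energy with zero-point energy above the reactant at its lowest located minimum in the gas phase comes to 25.6 kcal/mol at B3LYP-D3(BJ)/def2-SVP, 24.0 kcal/mol at B3LYP/6-31G(d), 27.5 kcal/mol at M06-2X/6-311+G(d,p), 28.4 kcal/mol at ωB97X-D/6-311+G(d,p) and 23.5 kcal/mol at ωB97M-V/def2-TZVP.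

The blind forecast of 28.0 kcal/mol for the barrier in electronic energy with zero-point energy above the reactant at its lowest located minimum at ωB97M-V/def2-TZVP//B3LYP-D3(BJ)/def2-SVP in the gas phase lies 4.5 kcal/mol over the calculated value.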